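Look at the two molecules as they are drawn before you think about any energy. The first is `CO[c:9]1[cH:6][cH:8]o[cH:7]1`, a five-membered ring with one oxygen in it. Which groups sit on its reacting atoms? C9 bears a methoxy group, while C6, C7 and C8 each bear a hydrogen, and both C7 and C8 are bonded to the ring oxygen. The second molecule is `O=C(C(F)(F)F)[CH:4]=[CH2:5]`. Here C5 is a plain methylene end, and C4 is bonded to a carbonyl carbon that in turn bears a trifluoromethyl group.

What has to happen to reach `CO[C:9]1=[CH:6][C@@H:8]2O[C@H:7]1[C@@H:4](C(=O)C(F)(F)F)[CH2:5]2`? Two new bonds are drawn: C8-C5 forms and C7-C4 forms. Inside the old ring, C6-C9 rises to a double bond, while C6-C8 and C7-C9 drop to single bonds. C5-C4 drops to a single bond. The reacting atoms make a ring of six atoms at the transition state, which is exo, with the enone s-cis.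

Now you can ask the question of the day. How high is the barrier? And what exactly do you mean when you say "the barrier"? You need a convention, and you say it once: the level is ωB97M-V/def2-TZVP//B3LYP-D3(BJ)/def2-SVP in the gas phase and the energies are given in electronic energy, unless something else is named; a barrier is counted from the separated molecules. For this saddle point the calculation finds a barrier of 12.7 kcal/mol in electronic energy above the separated molecules at ωB97M-V/def2-TZVP//B3LYP-D3(BJ)/def2-SVP in the gas phase.

Is that the only number this saddle point can carry? Keep every geometry where it is and change the level alone: with the saddle point and the minima on both sides kept as optimised at B3LYP-D3(BJ)/def2-SVP, the barrier in electronic energy above the separated molecules in the gas phase comes to 6.7 kcal/mol at B3LYP-D3(BJ)/def2-SVP, 5.5 kcal/mol at B3LYP-D3(BJ)/6-31G(d), 11.0 kcal/mol at B3LYP-D3(BJ)/def2-TZVP, 6.7 kcal/mol at PBE0-D3(BJ)/def2-TZVP and 12.7 kcal/mol at ωB97M-V/def2-TZVP.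

Next you set each of these against the geometry's own level. For the other small basis, in electronic energy in the gas phase, the change from B3LYP-D3(BJ)/def2-SVP to B3LYP-D3(BJ)/6-31G(d)//B3LYP-D3(BJ)/def2-SVP lowers the barrier, counted from the separated molecules, by 1.2 kcal/mol. With the same functional, in electronic energy in the gas phase, the change from B3LYP-D3(BJ)/def2-SVP to B3LYP-D3(BJ)/def2-TZVP//B3LYP-D3(BJ)/def2-SVP raises the barrier, counted from the separated molecules, by 4.3 kcal/mol. For the other hybrid functional, in electronic energy in the gas phase, the change from B3LYP-D3(BJ)/def2-SVP to PBE0-D3(BJ)/def2-TZVP//B3LYP-D3(BJ)/def2-SVP moves the barrier, counted from the separated molecules, by 0.0 kcal/mol, which counts as about the same.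

What does a surrounding medium do to the same saddle point? Start with toluene: going from the gas phase to a conductor-like polarizable continuum model of toluene at B3LYP-D3(BJ)/def2-SVP, in electronic energy, moves the barrier, counted from the separated molecules, by 0.7 kcal/mol, which counts as about the same. In the second toluene model, going from the gas phase to the SMD (solvation model based on density) continuum model of toluene at B3LYP-D3(BJ)/def2-SVP, in electronic energy, moves the barrier, counted from the separated molecules, by 1.0 kcal/mol, which counts as about the same. Then acetonitrile: going from the gas phase to a conductor-like polarizable continuum model of acetonitrile at B3LYP-D3(BJ)/def2-SVP, in electronic energy, lowers the barrier, counted from the separated molecules, by 1.5 kcal/mol. Finally, going from the gas phase to the SMD (solvation model based on density) continuum model of acetonitrile at B3LYP-D3(BJ)/def2-SVP, in electronic energy, lowers the barrier, counted from the separated molecules, by 2.2 kcal/mol.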